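`CC(C)C[C:9]([C:8](C)=[O:1])=[C:3]=[O:4].C[CH:5]=[O:6]>>CC(C)C[C:9]1=[C:8](C)[O:1][C@@H:5](C)[O:6][C:3]1=[O:4]`

`COC(OC)[C:9](=[C:3]=[O:4])[C:8](C)=[O:1].C[CH:5]=[O:6]>>COC(OC)[C:9]1=[C:8](C)[O:1][C@H:5](C)[O:6][C:3]1=[O:4]`

The pair shown is made of two reactions of a single class: from left to right as drawn, a [4+2] cycloaddition of an alpha-oxoketene with a carbonyl compound to a 1,3-dioxin-4-one each time.

Both reactions have the same aldehyde and the same bond changes. In the isobutyl member and in the dimethoxymethyl member alike, the left-hand side holds two molecules: an alpha-oxoketene and acetaldehyde. In the alpha-oxoketene, C9 carries an acetyl group, with C8 as its carbonyl carbon and O1 as its oxygen, and a ketene unit, in which C3 is doubly bonded to both C9 and O4. In acetaldehyde, C5 is the carbonyl carbon and O6 its oxygen. The right-hand side is one molecule with a six-membered ring. The ring runs through O1, C5, O6, C3, C9 and C8. Two bonds are new: O1-C5 forms and C3-O6 forms. None of the bonds of the left-hand side is gone entirely: O1-C8 drops to a single bond, C9-C3 drops to a single bond, C5-O6 drops to a single bond, and C8-C9 rises to a double bond. The one group that is changed stands on C9: isobutyl in the isobutyl member, dimethoxymethyl in the dimethoxymethyl member. On each side it sits directly on C9, an atom whose bonds to C3 and C8 change, and next to C3 and C8 on the right-hand side, where C9 is a ring atom.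

The four reaction energies are electronic energies, computed at B3LYP-D3(BJ)/def2-SVP; lower means further towards the negative; at 1.0 kcal/mol or less apart, two reaction energies are too close to call; for both members the reaction energy is taken between the separate, relaxed molecules of the two sides, right-hand side less left-hand side; structures are not part of the comparison: reactants and products are the gas-phase ones in both media. The isobutyl member has a reaction energy of -34.2 kcal/mol in the gas phase, the dimethoxymethyl member one of -35.4 kcal/mol: the dimethoxymethyl member is lower in reaction energy by 1.2 kcal/mol. The isobutyl member's reaction energy in a conductor-like polarizable continuum model of acetonitrile amounts to -32.6 kcal/mol, the dimethoxymethyl member's to -33.3 kcal/mol: a difference of 0.7 kcal/mol, too close to call. On paper, the dimethoxymethyl member's reaction forwards and the isobutyl member's backwards add up to an exchange, whose energy is the dimethoxymethyl member's reaction energy less the isobutyl member's. The step from the gas phase to the conductor-like model of acetonitrile changes the reaction energy of the isobutyl member by +1.6 kcal/mol and that of the dimethoxymethyl member by +2.1 kcal/mol; that takes the difference from -1.2 kcal/mol to -0.7 kcal/mol: a change of 0.5 kcal/mol. The count for this class covers 824 pairs built from 468 reactions: the median sizes are 1.7 kcal/mol for the shift of a reaction energy and 0.5 kcal/mol for the change of a difference; in eight pairs out of ten the change stays at 1.1 kcal/mol or less; a lower member is named in the gas phase in 551 pairs; in the conductor-like model of acetonitrile that member stays lower in 502, gives way in 1, and the call is too close in 48; that count includes this pair. In the case of one more pair from this class, estimate the difference in the conductor-like model of acetonitrile by the one in the gas phase; eight times out of ten the two lie within 1.1 kcal/mol; in 502 of the 551 ranked pairs the lower member stays the same; single reaction energies are shifted at least twice as much, 1.7 kcal/mol against 0.5 kcal/mol in the median; the 1.1 kcal/mol reflects how the differences scatter, not how accurate the continuum model is. Carried over unchanged, this pair's difference would be off by 0.5 kcal/mol, within the 1.1 kcal/mol allowed; the ranking that can be given in the gas phase, with the dimethoxymethyl member lower, is too close to call in the conductor-like model of acetonitrile.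

How often such an estimate holds was counted on some computed cases of the class; for further cases it may hold less often.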